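The forecaster thought at once of a shift in which six atoms trade bonds around a ring. Before going on with that reasoning, the structures. The reactant is `CCO[C:1]([N:3](C)[CH2:8][CH:5]=[CH2:7])=[CH2:9]` and the product is `CCO/[C:1](=[N:3]\C)[CH2:9][CH2:7][CH:5]=[CH2:8]`. C1 carries the ethoxy group, the terminal methylene C9 and N3. N3 carries a methyl group and the allyl chain that runs C8, C5, C7. Reading the two drawings against each other: C9-C7 forms, N3-C8 breaks, C1-N3 rises to a double bond, C8-C5 rises to a double bond, C9-C1 drops to a single bond and C5-C7 drops to a single bond. The reacting atoms C9, C1, N3, C8, C5 and C7 make a ring of six atoms at the transition state, and its shape is a chair.

Now the forecast. The forecaster reasoned that the oxygen and nitrogen groups on C1 would feed electron density to C9 and so help the bond-forming end. It reasoned that the nitrogen lone pair is needed for the new double bond and is also tied up with the atom holding the allyl group, so the breaking side should carry the main cost; that premise is mistaken, as N3 keeps its lone pair and the new pi bond comes formally from the breaking N3-C8 bond. The forecaster assumed that nitrogen would release an allyl group less readily than oxygen, and that this should push the barrier up. It thought that the substitution on C1 would take some of that back by making the transition state more open and more polarized. Its barrier guess should be read as a balance of these two effects. For the geometry, the forecaster pictured both reacting bonds as long and stretched in one open chair. The forecaster judged that both events would be roughly midway, and it concluded that the transition state would be central.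

On to the calculation, geometry to start with. The saddle point is a proper one, with a single imaginary frequency of 569i cm-1. For scale, the new carbon-carbon bond ends up as C9-C7 at 1.55 Å at the product end of the path. The optimised saddle point has C9-C7 at 2.16 Å at the transition state. On that distance, the forecast of 2.25 Å for C9-C7 was 0.09 Å too long, which counts as a hit. The bond to nitrogen starts as N3-C8 at 1.47 Å at the reactant end of the path. At the top of the path the structure shows N3-C8 at 1.91 Å at the transition state. The forecast of 2.10 Å for N3-C8 was 0.19 Å too long.

A note on terms for what comes next: by bond order is meant the Wiberg bond order in the IAO basis, by charge the IAO charge. The two sigma bonds show a C9-C7 bond order of 0.41 at the transition state and an N3-C8 bond order of 0.52. In terms of progress, C9-C7 has made 42% of its change in bond order, and N3-C8 has made 47% of its change in bond order. As for the pair, N3-C8 and C9-C7 are about equally far along at the transition state. The four bonds around the rest of the ring come next. The C1 side has a C1-N3 bond order of 1.37 at the transition state and a C9-C1 bond order of 1.39. The allyl side has a C8-C5 bond order of 1.37 and a C5-C7 bond order of 1.50. The whole array comes with a synchronicity of 0.95 at the transition state, and the path has a single stage. Where the saddle point lies along the path: the blind forecast that the transition state would be central holds: this is a central transition state.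

Energies go last, and the convention for my notes is this: the level is B3LYP-D3(BJ)/def2-SVP in the gas phase and the energies are given in enthalpy, unless something else is named; a barrier is counted from the reactant at its lowest located minimum. Across the step the computed balance is a reaction energy of -9.8 kcal/mol in enthalpy between the separate, relaxed molecules of the two sides at B3LYP-D3(BJ)/def2-SVP in the gas phase. The climb to the chair comes out as a 31.6 kcal/mol barrier in enthalpy above the reactant at its lowest located minimum at B3LYP-D3(BJ)/def2-SVP in the gas phase. Set against this number, the blind forecast of 28.0 kcal/mol for the barrier in enthalpy above the reactant at its lowest located minimum at B3LYP-D3(BJ)/def2-SVP in the gas phase was 3.6 kcal/mol too low.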